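In the reactant `C=[C:9]1C[C@@H:7]1/[N:8]=[NH+:4]\[CH-:2]C` the carbanionic carbon C2 carries a methyl group and is bonded to the protonated, positively charged nitrogen N4. N4 is doubly bonded to N8, and N8 hangs on C7, a carbon of a three-membered ring. In that ring C7 is joined directly to C9, the carbon that bears the exocyclic methylene group; one ring methylene completes the cycle. The product `C=[C:9]1C[CH:7]=[N:8][NH:4][CH:2]1C` is a six-membered ring that holds C2, N4, N8, C7, the former ring methylene and C9. Reading one structure against the other, C2-C9 forms and C9-C7 breaks, so the small ring opens while the chain of C2, N4 and N8 is taken up between its two former neighbours. As drawn, C7-N8 rises to a double bond, N4-N8 drops to a single bond, the formal charges on C2 and N4 are gone, and the methylene group on C9 stays where it was.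

A small ring is given up and a pair of formal charges is cancelled in the same step. How high is the barrier for this, and how much energy is set free between the two minima? And how far do both numbers depend on the level at which they are evaluated? A convention comes before any number: unless something else is named, an energy here is an electronic energy at B3LYP-D3(BJ)/def2-SVP in the gas phase, and a barrier is counted from the minimum at the reactant end of the path. The geometries of the saddle point and of the minima on both sides were optimised at that level, and every other level enters as a single point on them.

For the ring expansion the calculation finds an 18.8 kcal/mol barrier in electronic energy above the minimum at the reactant end of the path at B3LYP-D3(BJ)/def2-SVP in the gas phase. The product minimum lies at a reaction energy of -66.3 kcal/mol in electronic energy between the minima at the two ends of the path at B3LYP-D3(BJ)/def2-SVP in the gas phase.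

The next level in turn yields a 20.8 kcal/mol barrier in electronic energy above the minimum at the reactant end of the path at M06-2X/def2-TZVP//B3LYP-D3(BJ)/def2-SVP in the gas phase. As a difference, set against B3LYP-D3(BJ)/def2-SVP, M06-2X/def2-TZVP//B3LYP-D3(BJ)/def2-SVP raises the barrier, counted from the minimum at the reactant end of the path, by 2.0 kcal/mol, both in electronic energy in the gas phase. The accompanying value for the whole step is a reaction energy of -67.2 kcal/mol in electronic energy between the minima at the two ends of the path at M06-2X/def2-TZVP//B3LYP-D3(BJ)/def2-SVP in the gas phase.

The third level assigns the same saddle point a 20.0 kcal/mol barrier in electronic energy above the minimum at the reactant end of the path at ωB97M-V/def2-TZVP//B3LYP-D3(BJ)/def2-SVP in the gas phase. Here, set against B3LYP-D3(BJ)/def2-SVP, ωB97M-V/def2-TZVP//B3LYP-D3(BJ)/def2-SVP raises the barrier, counted from the minimum at the reactant end of the path, by 1.2 kcal/mol, both in electronic energy in the gas phase. For the two ends of the path the result is a reaction energy of -71.2 kcal/mol in electronic energy between the minima at the two ends of the path at ωB97M-V/def2-TZVP//B3LYP-D3(BJ)/def2-SVP in the gas phase.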